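In `CC(=O)O[C@@H:3]1[C:9](=O)[CH:6]=[C:4]1Cl>>CC(=O)O/[CH:3]=[C:4](/Cl)[CH:6]=[C:9]=O`, an acetoxy group and a hydrogen sit on C3, a chlorine sits on the neighbouring C4, and the carbonyl carbon C9 is bonded to C3 on its other side. The step drawn here, read from left to right, is an electrocyclic ring opening of a cyclobutenone to a vinylketene. The reactant is a four-membered carbocycle with the ring atoms C3, C9, C6 and C4 in that order. C9 carries the carbonyl oxygen, C6 carries a hydrogen and is double-bonded to C4, and C3 is the one stereocentre of the drawing. The product is an open chain of the same four carbons, with C3 and C9 at its two ends. C9-C3 breaks, and no pair of atoms becomes newly bonded. C4-C3 rises to a double bond, C6-C4 drops to a single bond, and C9-C6 rises to a double bond, leaving C9 doubly bonded to both C6 and its oxygen at the ketene end of the chain. At the other end, C3 is an alkene carbon bearing the acetoxy oxygen and a hydrogen. The product is drawn with the acetoxy oxygen and the chlorine on opposite sides of the C4-C3 double bond. Both levels are run on one set of geometries, from B3LYP-D3(BJ)/def2-SVP; a reaction energy is the difference between the reactant and the product, each at its lowest located minimum; electronic energies in the gas phase are used throughout. At B3LYP-D3(BJ)/def2-SVP this step's reaction energy is -5.9 kcal/mol; at B3LYP-D3(BJ)/def2-TZVP it is -6.6 kcal/mol; that is a shift of -0.7 kcal/mol. Among the 919 steps counted for this class, shifts run from -2.9 kcal/mol to -0.7 kcal/mol in eight cases of ten, with a median of -1.8 kcal/mol; this step, one of those counted, lies at the upper end of that span. With a further step of this class in hand, the estimate of the reaction energy at B3LYP-D3(BJ)/def2-TZVP is the value at B3LYP-D3(BJ)/def2-SVP less 1.8 kcal/mol; 1.1 kcal/mol is the margin, as far as that span reaches from the median; it is the shift's spread that the margin measures: how near either level comes to the true value is another matter. Worked on this step, -5.9 kcal/mol less 1.8 kcal/mol makes -7.7 kcal/mol, against -6.6 kcal/mol at B3LYP-D3(BJ)/def2-TZVP, 1.1 kcal/mol away, inside the margin.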